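Two bonds have to be made and two broken in `C[c:3]1nc[cH:6][n:2][n:5]1.CC(C)[C:8]#[CH:7]>>CC(C)[c:8]1[c:3](C)nc[cH:6][cH:7]1.[N:2]#[N:5]`: C3-C8 and C6-C7 form, C3-N5 and N2-C6 break.

The step drawn here, read from left to right, is a Diels-Alder reaction of a triazine or pyridazine with an alkyne in which dinitrogen leaves in the same kinetic step. From the saddle point the path followed at this level leads down to the aromatic ring and dinitrogen and passes the bicyclic adduct's geometry without stopping at a minimum.

What are the two molecules on the left? The first is a six-membered ring of three carbons and three nitrogens, a triazine with a methyl group as its one substituent. The second is a terminal alkyne with an isopropyl group on its inner carbon.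

What sits at the reacting atoms? In the triazine, C3 carries the methyl group and is bonded to N5 and to the ring's third nitrogen. C6 carries a hydrogen and is bonded to N2, and N2 is bonded to N5. In the alkyne, C7 carries the hydrogen, C8 carries the isopropyl group, and C8-C7 is drawn as a triple bond.

What stands on the right? One product is a six-membered ring with a single nitrogen, a pyridine. Its ring holds C3, C8, C7 and C6 in that sequence, closed by one further carbon and the nitrogen, and C8-C7 is a ring bond there. The methyl group on C3 and the isopropyl group on C8 are neighbours. The other product is dinitrogen, made of N2 and N5, with N5-N2 drawn as a triple bond.

By reaction energy is meant the difference between the separate, relaxed molecules of the two sides; both levels are run on one set of geometries, from B3LYP-D3(BJ)/def2-SVP; the comparison is of electronic energies in the gas phase. From M06-2X/def2-TZVP to ωB97M-V/def2-TZVP this step's reaction energy goes from -95.9 kcal/mol to -97.0 kcal/mol; the shift is -1.1 kcal/mol. Over 156 counted steps of this class, the median shift is -1.3 kcal/mol and eight of ten fall between -2.0 kcal/mol and -0.8 kcal/mol; among those counted, this step lies inside that span. Given a further step of the class, the reaction energy at ωB97M-V/def2-TZVP is estimated as the one at M06-2X/def2-TZVP less 1.3 kcal/mol, with a margin of 0.7 kcal/mol, as far as that span reaches from the median; that margin is on the change of level alone. This step by the rule: -95.9 kcal/mol less 1.3 kcal/mol comes to -97.2 kcal/mol; at ωB97M-V/def2-TZVP the calculation gives -97.0 kcal/mol, a gap of 0.2 kcal/mol, inside the margin.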